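The bonds to be made in `CO[C:4](C)=[C:6]=O.C1COC(C[CH:3]=[O:8])O1>>CO[C@@:4]1(C)[C:6](=O)[O:8][C@@H:3]1CC1OCCO1` are C4-C3 and C6-O8. As drawn, from left to right, this step is a [2+2] cycloaddition of a ketene with a carbonyl compound to a beta-lactone.

Two molecules stand on the left. The ketene `CO[C:4](C)=[C:6]=O` has a chain of two double bonds, running from C4 through C6 to an oxygen that carries no label. C6 is the middle carbon of that chain and bears nothing but C4 and this oxygen. C4 is the other end of the chain, and it carries a methoxy group and a methyl group, with no hydrogen on it. The aldehyde `C1COC(C[CH:3]=[O:8])O1` has its carbonyl group in C3 and O8. C3 bears one hydrogen and a methylene group, and that methylene group leads on to the acetal carbon of a cyclic acetal. The acetal is a five-membered ring made of two oxygens, the acetal carbon and a two-carbon bridge.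

Now the account of the bonds. C4-C3 forms, a new carbon-carbon bond between the ketene carbon with the methoxy group and the aldehyde carbon. C6-O8 forms, a new carbon-oxygen bond between the middle carbon of the ketene and the aldehyde oxygen. Nothing breaks outright in the drawing. C4-C6 drops to a single bond, and C3-O8 drops to a single bond. The oxygen without a label stays on C6 as a carbonyl oxygen, and it becomes the carbonyl of the lactone.

The product `CO[C@@:4]1(C)[C:6](=O)[O:8][C@@H:3]1CC1OCCO1` is one molecule. It has a four-membered ring, with an acetal ring on its side chain. Reading round the new ring, one meets C4, C6, O8, C3 and then C4 again. In the product, C4 bears the methoxy group, the methyl group, C6 and C3. C3 bears its hydrogen, the methylene group, O8 and C4. C6 bears the carbonyl oxygen, O8 and C4. The product is drawn with a defined configuration at both C4 and C3. The methoxy group, the methyl group and the acetal ring come through the step unchanged as drawn.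

A bond's progress is the share made of its change in Wiberg bond order from end to end of the path; the energies, electronic, in the gas phase, at B3LYP-D3(BJ)/def2-SVP, count from the complex of the two partners. The barrier comes to 18.3 kcal/mol, the reaction energy to -33.1 kcal/mol. At the saddle point C4-C3 measures 2.59 Å (bond order 0.18) and C6-O8 measures 1.80 Å (bond order 0.42). 29%: so far, on the mean, the two forming bonds have come at the saddle point; over 342 steps of the class, computed alike, the median is 34%, and the middle eight tenths run from 29% to 41%: this step lies at the lower edge of that span, within a point of its end. These steps split at their median reaction energy, -30.7 kcal/mol: the more downhill half has its saddle points at a median of 32%, the other half at 36%: 4 points apart, the more downhill half the less far along, but step by step the tie is weak (a correlation of +0.33 between reaction energy and progress; under +0.50): in this class the two halves do not part clearly; this step is of the more downhill half. Taken class by class, 87 classes computed alike: the classes' saddle points lie at a median of 27% in the third with the most downhill median reaction energies (-107.9 kcal/mol to -31.5 kcal/mol), 39% in the middle third, 51% in the third at the uphill end (-9.5 kcal/mol to +39.7 kcal/mol); this step's class, at -30.7 kcal/mol, belongs to the middle third; for related steps textbooks know this direction, the more downhill the earlier the saddle point, as the Hammond postulate. Within 7 points of the median of this step's class: there lie eight of ten or more of its steps, and so much a next step of the class has to allow for.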